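Take the reaction as drawn, and look straight away at what sits on the reacting atoms: `[H]/[N:2]=[CH:8]/C.[H]/N=C\[CH:1]=O>>[H]/N=C\[C:1](=O)[NH:2][CH2:8]C`. Sorted by what happens to the bonds, this step stands with steps that start from two molecules, from a public data set, recomputed alike, in which likewise a carbon-hydrogen bond forms, a carbon-nitrogen bond forms, a carbon-hydrogen bond breaks and a carbon-nitrogen double bond becomes a single bond. Membership goes by the changing bonds and by which of them share an atom, not by what else the molecules bear; the largest member has 9 non-hydrogen atoms.

What are you looking at? On the left stands a small imine: N2 carries one hydrogen and is doubly bonded to C8, and C8 carries one hydrogen and a methyl group. Beside it stands an aldehyde: C1 carries the carbonyl oxygen and the hydrogen H1, and its third neighbour is the carbon of a second imine unit, whose nitrogen bears one hydrogen. Which bonds change? Between the two molecules, N2-C1 forms, joining the imine nitrogen to the carbonyl carbon. C1-H1 breaks and C8-H1 forms, taking H1 from the aldehyde carbon to the imine carbon. C8-N2 drops to a single bond. Where do these atoms stand at the saddle point? There N2, C1, H1 and C8 form a ring of four atoms. And what is new in the product? An amide: C1 now bears N2 in place of H1, N2 bears its hydrogen, C1 and C8, and C8 with H1 makes up an ethyl group on N2.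

The geometries come from B3LYP-D3(BJ)/def2-SVP; the barriers, electronic energies in the gas phase, count from the separated molecules. From M06-2X/def2-TZVP to ωB97M-V/def2-TZVP this step's barrier goes from 49.3 kcal/mol to 49.9 kcal/mol: by +0.6 kcal/mol. Eight of ten of the 32 steps of its class computed alike show a move between -1.1 kcal/mol and +0.7 kcal/mol, with a median of +0.1 kcal/mol: this step lies inside that span. The class's median move is small, +0.1 kcal/mol, so it is the allowance that counts; for a next step computed alike expect the barrier at ωB97M-V/def2-TZVP within 1.2 kcal/mol of its barrier at M06-2X/def2-TZVP plus the class's median: in the class itself that held for eight of ten or more of the steps. If nothing is added, this step's barrier at M06-2X/def2-TZVP is 0.6 kcal/mol off the one at ωB97M-V/def2-TZVP; the sum with the median, 49.4 kcal/mol, is 0.5 kcal/mol off, within the allowance. This step belongs to the 32 steps counted.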